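`Fc1ccccc1[C:2](=[CH2:3])/[CH:9]=[CH:11]\[CH:8]=[CH:6]/[CH3:10]`

A fluorophenyl group sits on C2, with its fluorine on the ring carbon next to the point of attachment; C2 also bears the methylene end C3 and the chain carbon C9, and a methyl carbon, C10, stands at the other end of the chain, bonded to C6: `Fc1ccccc1[C:2](=[CH2:3])/[CH:9]=[CH:11]\[CH:8]=[CH:6]/[CH3:10]>>Fc1ccccc1/[C:2]([CH3:3])=[CH:9]/[CH:11]=[CH:8]\[CH:6]=[CH2:10]`. As drawn, from left to right, this step is a [1,7]-sigmatropic hydrogen shift.

The reactant is a neutral open-chain triene with seven carbons in a row, in the order C3, C2, C9, C11, C8, C6, C10. Its three double bonds are C2-C3, C11-C9 and C6-C8, and the chain is drawn cis across both C11-C9 and C6-C8. The fluorophenyl group is the one substituent on this chain, and it stands on a reacting atom. H10 is one of the three hydrogens on C10, and C3 carries two hydrogens of its own. One bond to hydrogen is lost and one is made: H10-C10 breaks and H10-C3 forms. Along the chain between these two ends, the single and double bonds trade places. C2-C3 drops to a single bond, C9-C2 rises to a double bond, C11-C9 drops to a single bond, C8-C11 rises to a double bond, C6-C8 drops to a single bond and C10-C6 rises to a double bond. No carbon-carbon bond forms or breaks, and the fluorophenyl group keeps its place on C2. New in the product are a methyl group at C3 and a methylene end at C10; the fluorophenyl group is drawn trans to C11 across C9-C2, and the chain is drawn cis across C8-C11.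

B3LYP-D3(BJ)/def2-SVP, gas phase, for energies, geometries and harmonic frequencies alike; in this class one molecule passes through the saddle point, and both barriers count from the reactant at its lowest located minimum. The energy that vibrations keep at absolute zero, the zero-point energy, differs between starting point and saddle point: that difference is added. In electronic energy 19.5 kcal/mol, with zero-point energy 17.1 kcal/mol: this reaction's correction comes to -2.4 kcal/mol. Four in five of 333 counted reactions of the class show a correction from -3.0 kcal/mol to -2.2 kcal/mol, median -2.6 kcal/mol. For a further reaction of the class: its electronic barrier less 2.6 kcal/mol, margin 0.4 kcal/mol: enough in at least four of five counted reactions. Here: 16.9 kcal/mol with the median correction, 17.1 kcal/mol by the calculation: 0.2 kcal/mol apart, inside the margin.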